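`O=c1o[cH:3][cH:4][cH:6][c:9]1C(F)(F)F.CC(C)(C)[C:5]#[CH:2]`

Do C9-C5 and C3-C2 have to be made, and does any bond have to be broken, in the reaction `O=c1o[cH:3][cH:4][cH:6][c:9]1C(F)(F)F.CC(C)(C)[C:5]#[CH:2]>>CC(C)(C)[C:5]1=[CH:2][C@H:3]2OC(=O)[C@:9]1(C(F)(F)F)[CH:6]=[CH:4]2`?

The step drawn here, read from left to right, is a Diels-Alder reaction of a 2-pyrone with an alkyne.

Two bonds form, C9-C5 and C3-C2, each joining a carbon of the pyrone to a carbon of the alkyne. No bond breaks.

What sits at the four reacting carbons? The six-membered ring of the pyrone consists of the ring oxygen, the carbonyl carbon, C3, C4, C6 and C9. C3 is bonded to the ring oxygen and carries a hydrogen. C9 is bonded to the carbonyl carbon and carries the trifluoromethyl group. In the alkyne, C2 carries a hydrogen and C5 carries the tert-butyl group. In the product, the tert-butyl group and the trifluoromethyl group stand on neighbouring carbons, C5 and C9.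

Which other bonds change in the drawing? In a Kekulé form of the pyrone, C4-C3 and C9-C6 are double bonds and C6-C4 is a single bond. C4-C3 drops to a single bond. C9-C6 drops to a single bond. C6-C4 rises to a double bond. C5-C2, a triple bond in the alkyne, becomes a double bond.

What is the product? It is bicyclic, with C3 and C9 as bridgeheads. Three bridges of two atoms each join them: C2 and C5, C4 and C6, and the ring oxygen with the carbonyl carbon. C3 and C9 are stereocentres, with the configurations as drawn.

The level is B3LYP-D3(BJ)/def2-SVP throughout, and the kind of energy is electronic; every barrier is taken from the separated molecules; a solvent model enters by single points alone, on the geometries optimised in the gas phase.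

For this step the calculation gives a barrier of 18.9 kcal/mol in the gas phase and of 19.7 kcal/mol in a conductor-like polarizable continuum model of acetonitrile; the shift with the change of medium is +0.8 kcal/mol.

Taking the 389 counted steps of the class together, the median shift of the barrier is +1.3 kcal/mol; eight of ten lie between +0.4 kcal/mol and +2.2 kcal/mol; this step belongs to those counted and lies within that span.

With a further step of the class in view, the barrier in the gas phase plus 1.3 kcal/mol serves as the estimate of the one in the conductor-like model of acetonitrile; that estimate has a margin of 0.9 kcal/mol, the span's greatest distance from the median; what the margin covers is the shift's spread among the counted steps, not a model's error; more than half of the median shift is margin here (0.9 kcal/mol of 1.3 kcal/mol): the direction carries to a further step, the size much less so.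

Carried out on this step, the rule gives 18.9 kcal/mol plus 1.3 kcal/mol, that is 20.2 kcal/mol; the barrier computed in the conductor-like model of acetonitrile is 19.7 kcal/mol, a distance of 0.5 kcal/mol, inside the margin; with nothing added the gap would be 0.8 kcal/mol. On the same geometries the more reliable ωB97M-V/def2-TZVP gives this step a gas-phase barrier of 26.0 kcal/mol.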